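The ring in which the bonds change is made of five atoms, drawn from the two molecules of `CSc1ccc([N:8]=[N+:5]=[N-:4])cc1.C[C:9]#[CH:2]>>CSc1ccc(-[n:8]2[n:5][n:4][cH:2][c:9]2C)cc1`. Three of these atoms, N8, N5 and N4, form the chain of the azide `CSc1ccc([N:8]=[N+:5]=[N-:4])cc1`, and N8 carries the benzene ring with the methylthio group in the para position. The other two, C9 and C2, are the triple-bonded carbons of the alkyne `[CH:2]#[C:9]C`; C9 carries the methyl group and C2 the hydrogen. In the product, N8 is joined to C9 and N4 to C2, so two bonds form: N8-C9 and N4-C2. The bonds N8-N5, N5-N4 and C9-C2 remain inside the new ring, and C9-C2 is drawn as a triple bond on the left.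

The step drawn here, read from left to right, is a 1,3-dipolar cycloaddition of an azide to an alkyne.

What number does "the barrier" of this saddle point stand for? How far does that number move when the level of theory is exchanged on fixed geometries, and how far when the medium is exchanged?

A convention comes before any value. Unless something else is named, barriers are counted from the separated molecules and given in electronic energy, in the gas phase, at ωB97M-V/def2-TZVP//B3LYP-D3(BJ)/def2-SVP. On that footing, the saddle point stands at a 20.3 kcal/mol barrier at ωB97M-V/def2-TZVP//B3LYP-D3(BJ)/def2-SVP in the gas phase, in electronic energy, above the separated molecules.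

The same structures can then be taken through the other levels. On the geometries optimised at B3LYP-D3(BJ)/def2-SVP, the saddle point's and those of the minima on both sides, the barrier in electronic energy above the separated molecules in the gas phase comes to 14.4 kcal/mol at B3LYP-D3(BJ)/def2-SVP, 20.2 kcal/mol at M06-2X/6-311+G(d,p), 18.6 kcal/mol at ωB97X-D/def2-SVP, 21.9 kcal/mol at ωB97X-D/def2-TZVP and 20.3 kcal/mol at ωB97M-V/def2-TZVP.

Each of these values can also be read as a shift against the level that produced the geometries. With B3LYP-D3(BJ)/def2-SVP as the reference, M06-2X/6-311+G(d,p)//B3LYP-D3(BJ)/def2-SVP gives a barrier, counted from the separated molecules, that is 5.8 kcal/mol higher, in electronic energy in the gas phase. Likewise, with B3LYP-D3(BJ)/def2-SVP as the reference, ωB97X-D/def2-SVP//B3LYP-D3(BJ)/def2-SVP gives a barrier, counted from the separated molecules, that is 4.2 kcal/mol higher, in electronic energy in the gas phase. In the same way, with B3LYP-D3(BJ)/def2-SVP as the reference, ωB97X-D/def2-TZVP//B3LYP-D3(BJ)/def2-SVP gives a barrier, counted from the separated molecules, that is 7.5 kcal/mol higher, in electronic energy in the gas phase.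

Last comes the medium, varied in four continuum settings for this same step. First, going from the gas phase to a conductor-like polarizable continuum model of acetonitrile at B3LYP-D3(BJ)/def2-SVP, in electronic energy, raises the barrier, counted from the separated molecules, by 1.7 kcal/mol. Next, going from the gas phase to the SMD (solvation model based on density) continuum model of acetonitrile at B3LYP-D3(BJ)/def2-SVP, in electronic energy, moves the barrier, counted from the separated molecules, by 0.7 kcal/mol: the two values count as about the same. Then, going from the gas phase to a conductor-like polarizable continuum model of toluene at B3LYP-D3(BJ)/def2-SVP, in electronic energy, moves the barrier, counted from the separated molecules, by 1.0 kcal/mol: the two values count as about the same. Finally, going from the gas phase to the SMD (solvation model based on density) continuum model of toluene at B3LYP-D3(BJ)/def2-SVP, in electronic energy, moves the barrier, counted from the separated molecules, by 0.1 kcal/mol: the two values count as about the same.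

Where does the step lead? It leads to `CSc1ccc(-[n:8]2[n:5][n:4][cH:2][c:9]2C)cc1`, in which N8, N5, N4, C2 and C9 make up the closed ring. The step shows a -63.8 kcal/mol reaction energy at B3LYP-D3(BJ)/def2-SVP in the gas phase, in electronic energy, between the minima at the two ends of the path. The path ends with a -65.9 kcal/mol reaction energy at ωB97M-V/def2-TZVP//B3LYP-D3(BJ)/def2-SVP in the gas phase, in electronic energy, between the minima at the two ends of the path.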